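`Clc1ccccc1[C@@H:1]([CH:7]=[CH2:8])[O:2][C:5]#[N:9]`

A: Start with C1 of `[CH2:8]=[CH:7][C@@H:1]([O:2][C:5]#[N:9])c1ccccc1Cl`. It carries a hydrogen, an aryl ring with a chlorine on the ring carbon next to the point of attachment, a vinyl group joined through C7 with C8 as its methylene end, and the oxygen O2. O2 is bonded to C5, and C5 is triply bonded to N9, the terminal atom of the cyanate group.

B: Which bonds have to change to reach the isocyanate?

A: N9-C8 forms and O2-C1 breaks. C1-C7 rises to a double bond, C7-C8 drops to a single bond, C5-N9 drops to a double bond, and C5-O2 rises to a double bond. C5 ends up between N9 and O2 in the isocyanate group. At the transition state the reacting atoms C1, C7, C8, N9, C5 and O2 form a ring of six atoms.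

B: Then where is the fork? Those bonds look the same on both paths.

A: They are the same. The paths go by the name of the alkene they make. One is `Clc1ccccc1[C@@H:1]([CH:7]=[CH2:8])[O:2][C:5]#[N:9]>>Clc1ccccc1/[CH:1]=[CH:7]/[CH2:8][N:9]=[C:5]=[O:2]`, ending in the E-alkene `[O:2]=[C:5]=[N:9][CH2:8]/[CH:7]=[CH:1]/c1ccccc1Cl`, with the aryl ring and C8 trans across the new double bond. The other ends in the Z-alkene `O=C=NC/C=C\c1ccccc1Cl`, with those two groups cis.

B: What would one expect from the structures alone?

A: The forecaster reasoned that an aryl ring pointing away from the forming ring would lead to the E-alkene. The forecaster reasoned that an aryl ring pointing into the pucker would lead to the Z-alkene and would press on the C8 hydrogens and the nitrogen end. It reasoned that the ortho chlorine would make the aryl group broader and more reluctant to take that inner position. The forecaster judged that the ring would conjugate with the emerging double bond about equally on both paths. The forecaster expected that the E-alkene path would have the clearly lower barrier. The forecaster reasoned that a flattened ring would temper the gap. The level is ωB97M-V/def2-TZVP//B3LYP-D3(BJ)/def2-SVP in the gas phase and the energies are given in electronic energy, unless something else is named; a barrier is counted from the reactant at its lowest located minimum. On the ordering of the two barriers, the blind forecast that the E-alkene path would have the lower barrier holds: the barrier in electronic energy above the reactant at its lowest located minimum at ωB97M-V/def2-TZVP//B3LYP-D3(BJ)/def2-SVP in the gas phase on the E-alkene path, 15.9 kcal/mol, is lower than that on the Z-alkene path, 20.3 kcal/mol. As for the size of the gap, the blind forecast of 3.0 kcal/mol for the gap by which the E-alkene path would lie below the other, both barriers taken in electronic energy above the reactant at its lowest located minimum at ωB97M-V/def2-TZVP//B3LYP-D3(BJ)/def2-SVP in the gas phase, came out 1.4 kcal/mol too small, which counts as a hit.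

B: Give me the fork in one sentence.

A: The barrier in electronic energy above the reactant at its lowest located minimum at ωB97M-V/def2-TZVP//B3LYP-D3(BJ)/def2-SVP in the gas phase of the Z-alkene path lies 4.4 kcal/mol above that of the E-alkene path, and the E-alkene path is favoured over the Z-alkene path, of the paths computed.

B: And the products, set against the reactant?

A: The reaction energy in electronic energy between the separate, relaxed molecules of the two sides at ωB97M-V/def2-TZVP//B3LYP-D3(BJ)/def2-SVP in the gas phase on the E-alkene path, -27.9 kcal/mol, and that on the Z-alkene path, -27.1 kcal/mol, are about the same.

B: Is there a second set of barriers to put beside these?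

A: The barrier in electronic energy above the reactant at its lowest located minimum at B3LYP-D3(BJ)/def2-SVP in the gas phase on the E-alkene path, 10.4 kcal/mol, is lower than that on the Z-alkene path, 14.0 kcal/mol.

B: Now the transition states. What do the two forming and breaking bonds look like?

A: By bond order is meant the Wiberg bond order in the IAO basis, at B3LYP-D3(BJ)/def2-SVP. The E-alkene path has N9-C8 at 2.67 Å and O2-C1 at 1.99 Å at the E-alkene transition state, and O2-C1 is further along than N9-C8 at the E-alkene transition state. The Z-alkene path has N9-C8 at 2.59 Å and O2-C1 at 2.04 Å at the Z-alkene transition state, and at the Z-alkene transition state, O2-C1 is further along than N9-C8.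

B: Where do the two saddle points stand along their paths?

A: The transition state is early in both paths, and the two paths are about the same in the mean share of their change in bond order that the two forming and breaking bonds have made and the synchronicity, all at the transition state.

B: What then differs between the two structures?

A: Look at the two distances one at a time. For the forming bond, N9-C8 at the Z-alkene transition state, 2.59 Å, is shorter than that bond at the E-alkene transition state, 2.67 Å. For the breaking bond, O2-C1 at the Z-alkene transition state, 2.04 Å, is longer than that bond at the E-alkene transition state, 1.99 Å.

B: Does the N9-C8 distance at the transition state go along with the barrier here?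

A: In this pair the lower barrier in electronic energy above the reactant at its lowest located minimum at ωB97M-V/def2-TZVP//B3LYP-D3(BJ)/def2-SVP in the gas phase goes with the longer N9-C8 distance at the transition state.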